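The forecaster thought first of a bridged bicyclic lactone. The step as drawn is `O=[C:9]1[C@H:2]2C[C@H](c3cccs3)[C@H:1]([CH:6]=[CH:5]2)[O:8]1>>O=[C:9]=[O:8].c1csc([C@H]2C[CH:2]=[CH:5][CH:6]=[CH:1]2)c1`.

The step drawn here, read from left to right, is a retro-Diels-Alder loss of carbon dioxide from the bicyclic adduct of a 2-pyrone and an alkene.

What can be read off the drawing? In the reactant the carbonyl carbon C9 carries its doubly bonded oxygen and is joined to the ring oxygen O8 and to the bridgehead C2. O8 is joined to the other bridgehead, C1. Three links run between these two bridgeheads: the lactone link through C9 and O8, the alkene link through C6 and C5, and a saturated link of two carbons. In that saturated link a methylene group stands next to C2, and a carbon bearing the thienyl group stands next to C1. C1 therefore carries O8, C6 and the thienyl-bearing carbon, while C2 carries C9, C5 and the methylene group.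

What must change on the way to the right side of the arrow? C2-C9 and C1-O8 break, so two bonds break and carbon dioxide leaves. In the carbon ring that stays behind, C2-C5 and C6-C1 rise to double bonds and C5-C6 drops to a single bond. O8-C9 rises to a double bond. The product side therefore shows two molecules: carbon dioxide and a six-membered ring holding a diene, with the thienyl group on one of its two saturated carbons.

What would someone with only these structures look for? The forecaster reasoned that the carbon-oxygen bond was the weaker of the two. It reasoned that this bond should stretch further than the carbon-carbon bond at the transition state. The forecaster argued that expelling a very stable small molecule would release much energy, so the transition state should come early. The forecaster pictured the barrier as that of an uncatalysed step. The forecaster guessed a length for each breaking bond and a height for the barrier.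

How far has each breaking bond stretched? For the carbon-carbon bond, the optimised structures have a C2-C9 distance of 1.53 Å at the reactant end of the path and a C2-C9 distance of 1.78 Å at the transition state. The forecast of 2.05 Å for C2-C9 is 0.27 Å longer than the calculated value.

For the carbon-oxygen bond, the same two structures have a C1-O8 distance of 1.45 Å at the reactant end of the path and a C1-O8 distance of 2.21 Å at the transition state. The forecast of 2.10 Å for C1-O8 is 0.11 Å shorter than the calculated value and counts as a hit.

The charges are IAO charges and the bond orders are of Wiberg's kind, in the IAO basis, at B3LYP-D3(BJ)/def2-SVP. What has become of the two breaking bonds in these terms? The transition state has C2-C9 with a bond order of 0.60 at the transition state and C1-O8 with a bond order of 0.26. Counted from one end of the path to the other, C2-C9 has made 36% of its change in bond order, and C1-O8 has made 72% of its change in bond order. The two breaking bonds have made 54% of their change in bond order on average. The blind forecast that the transition state would be early does not hold: this is a central transition state.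

What does the path look like as a whole? As for its shape, the path runs in one stage. On the sequence, along the path C1-O8 changes before C2-C9, and C1-O8 is further along than C2-C9 at the transition state.

And the other bonds of the carbon ring at this point? The transition state has C2-C5 with a bond order of 1.27 at the transition state, C6-C1 with a bond order of 1.44 and C5-C6 with a bond order of 1.44. In the leaving unit, the same transition state has O8-C9 with a bond order of 1.51.

How high is the climb, and what does the whole step give back? Energies are given in electronic energy at ωB97X-D/def2-TZVP//B3LYP-D3(BJ)/def2-SVP in the gas phase and a barrier is counted from the minimum at the reactant end of the path, unless something else is named. For the step as a whole, the calculation arrives at a -7.7 kcal/mol reaction energy between the minima at the two ends of the path, in electronic energy at ωB97X-D/def2-TZVP//B3LYP-D3(BJ)/def2-SVP in the gas phase.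

Two continuum media come next. The barrier, counted from the reactant at its lowest located minimum, falls by 2.2 kcal/mol on the way from the gas phase into a conductor-like polarizable continuum model of acetonitrile, at B3LYP-D3(BJ)/def2-SVP, in electronic energy. The barrier, counted from the reactant at its lowest located minimum, falls by 1.1 kcal/mol on the way from the gas phase into a conductor-like polarizable continuum model of toluene, at B3LYP-D3(BJ)/def2-SVP, in electronic energy.

Back in the gas phase, one set of structures, the saddle point and the minima on both sides as optimised at B3LYP-D3(BJ)/def2-SVP, gives a barrier in electronic energy above the minimum at the reactant end of the path in the gas phase of 32.1 kcal/mol at B3LYP-D3(BJ)/def2-SVP, 41.4 kcal/mol at M06-2X/6-31G(d), 39.6 kcal/mol at M06-2X/def2-TZVP, 35.9 kcal/mol at ωB97X-D/6-311+G(d,p) and 36.7 kcal/mol at ωB97X-D/def2-TZVP. The blind forecast of 32.0 kcal/mol for the barrier in electronic energy above the minimum at the reactant end of the path at ωB97X-D/def2-TZVP//B3LYP-D3(BJ)/def2-SVP in the gas phase lies 4.7 kcal/mol under the calculated value.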